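`C[CH2:9][OH:5].FC(F)(F)c1cccc([N:1]=[CH2:4])c1`

Notes on this step, for later. What sits on the reacting atoms as drawn: C9 carries a methyl group, H9 and O5, and O5 carries H5. On the other partner N1 is bonded to an aryl ring with a trifluoromethyl group in the meta position, and N1 is double-bonded to C4, a methylene end. The step as drawn: `C[CH2:9][OH:5].FC(F)(F)c1cccc([N:1]=[CH2:4])c1>>C[CH:9]=[O:5].FC(F)(F)c1cccc([NH:1][CH3:4])c1`. The step drawn here, read from left to right, is an uncatalysed transfer of two hydrogens from an alcohol to an imine. H9-C4 and H5-N1 form; H9-C9 and O5-H5 break. C9-O5 rises to a double bond and C4-N1 drops to a single bond. So H9 goes from C9 to C4, and H5 goes from O5 to N1.

The forecaster reasoned that H5 would travel as a proton toward the lone pair on N1 and that H9 would travel as a hydride toward C4. It thought the proton motion would be cheap, so that N1 should hold a large share of H5 before the shift of H9 had gone far. A leading proton and a lagging hydride should give one transition state crossed in two recognizable stages. The forecaster judged the step roughly thermoneutral and expected the transition state to lie near the middle of the path. The forecaster reasoned that a neutral step with no catalyst would pay in its barrier for partial bonding at all the reacting centres at once.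

Now the conventions, before walking the path. Energies are given in electronic energy at B3LYP-D3(BJ)/def2-SVP in the gas phase and a barrier is counted from the complex of the two partners, unless something else is named. By bond order is meant the Wiberg bond order in the IAO basis.

Coming from the reactant end, take H9 and H5 and the four bonds they sit in: at 25% of the stretch of the path in which the bonds change, the electronic energy at B3LYP-D3(BJ)/def2-SVP in the gas phase is 15.4 kcal/mol above the complex of the two partners, with H9-C4 at 1.76 Å (bond order 0.09), H5-N1 at 1.55 Å (0.18), H9-C9 at 1.11 Å (0.85), O5-H5 at 1.00 Å (0.70).

Where does the transition state lie? The transition state lies at 53% of the stretch of the path in which the bonds change. As for its character, the blind forecast that the transition state would be central holds: early or late is judged here by the bond orders: on average the four forming and breaking bonds have come 48% of their way at the transition state (early under 40%, late over 60%), which makes it central; the place on the way, in per cent of the stretch, is a second measure.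

How high is the transition state? The climb comes out as a 33.8 kcal/mol barrier in electronic energy above the complex of the two partners at ωB97M-V/def2-TZVP//B3LYP-D3(BJ)/def2-SVP in the gas phase. Beside it stands a 27.4 kcal/mol barrier in electronic energy above the complex of the two partners at B3LYP-D3(BJ)/def2-SVP in the gas phase. The blind forecast of 33.0 kcal/mol for the barrier in electronic energy above the complex of the two partners at B3LYP-D3(BJ)/def2-SVP in the gas phase turned out 5.6 kcal/mol too high.

Among the forming bonds, at the transition state, H9-C4 is less advanced than H5-N1. Among the breaking bonds, O5-H5 is further along than H9-C9 at the transition state.

Do the bonds change together or one after the other? The blind forecast that H5-N1 would change before H9-C4 along the path has the numbers leaning in its favour: they put H5-N1 ahead, though not by enough on every measure for a firm call. H5-N1 reaches half of its change at 50% of the stretch of the path in which the bonds change, and H9-C4 reaches half of its change at 59% of that stretch. The blind forecast that the path would run in two stages does not hold: the path has a single stage.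

Back to H9 and H5, now sitting with C4 and N1: at 97% of the stretch of the path in which the bonds change, the electronic energy at B3LYP-D3(BJ)/def2-SVP in the gas phase is 3.8 kcal/mol above the complex of the two partners, with H9-C4 at 1.11 Å (bond order 0.88), H5-N1 at 1.02 Å (0.82), H9-C9 at 1.85 Å (0.07), O5-H5 at 1.69 Å (0.07). The point at 97% of that stretch is not the path's end: its energy stands 17.6 kcal/mol above the minimum at the product end of the path. The calculation gives a -13.8 kcal/mol reaction energy in electronic energy between the minima at the two ends of the path at B3LYP-D3(BJ)/def2-SVP in the gas phase. At this level the step runs further downhill than the forecaster's guess of roughly thermoneutral.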